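The trifluoromethyl member: `[CH2:3]=[S+:5][O-:9].C[C:2](C)=[CH:6]C(F)(F)F>>C[C:2]1(C)[CH2:3][S:5][O:9][C@@H:6]1C(F)(F)F`. The 3-pyridyl member: `[CH2:3]=[S+:5][O-:9].C[C:2](C)=[CH:6]c1cccnc1>>C[C:2]1(C)[CH2:3][S:5][O:9][C@@H:6]1c1cccnc1`.

Each of the two reactions drawn here, read from left to right, is a 1,3-dipolar cycloaddition of a sulfine (a thiocarbonyl oxide) to an alkene.

The single change between the two structures is the group on C6: the trifluoromethyl member carries a trifluoromethyl group there, the 3-pyridyl member a pyridine ring joined through a carbon separated from the ring nitrogen by one further ring carbon. The group stands directly on a reacting atom: C6 acquires a new bond in each reaction. All else is common to both. The sulfine is the same molecule in the two reactions, a methylene carbon C3 doubly bonded to S5, which bears a formal positive charge, with O9, bearing a formal negative charge, singly bonded to S5. In the alkene, C2 carries two methyl groups and is doubly bonded to C6, which carries one hydrogen beside the varied group. Two bonds form: C3-C2 and O9-C6. C3-S5 drops to a single bond, and C2-C6 drops to a single bond. Each product is a neutral five-membered ring running from C2 through C3, S5, O9 and C6 back to C2, with sulfur and oxygen adjacent. In it, C2 is a ring carbon bearing the two methyl groups, and C6 is a stereocentre bearing the varied group.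

A barrier means, for both members, the height above the separated molecules; all barriers here come from one level, B3LYP-D3(BJ)/def2-SVP, in the gas phase; a gap is called only where it is larger than 1.0 kcal/mol; the geometries come from B3LYP-D3(BJ)/def2-SVP for both kinds of energy, the harmonic frequencies from the same level; for the free energies every molecule counts as an ideal gas at 1 atm and 298.15 K; at the saddle point the two molecules move as one: of two molecules' translation and rotation only one molecule's is left, and the free energy counts that loss where the electronic energy does not.

The barriers in electronic energy are 11.5 kcal/mol for the trifluoromethyl member and 10.8 kcal/mol for the 3-pyridyl member, a gap of 0.7 kcal/mol: too close to call.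

The trifluoromethyl member comes to a barrier of 27.1 kcal/mol in free energy, the 3-pyridyl member to one of 25.0 kcal/mol, a gap of 2.1 kcal/mol with the 3-pyridyl member as the lower.

From electronic energy to free energy the trifluoromethyl member's barrier moves by +15.6 kcal/mol and the 3-pyridyl member's by +14.2 kcal/mol; taken as the 3-pyridyl member's barrier less the trifluoromethyl member's, the gap is -0.7 kcal/mol in electronic energy and -2.1 kcal/mol in free energy, a move of 1.4 kcal/mol.

For the 436 pairs counted in this class, which 356 reactions make up, a barrier's move has a median size of 14.8 kcal/mol, a gap's move one of 0.4 kcal/mol, and eight of ten gaps move by no more than 0.8 kcal/mol; of the 297 pairs whose gap is called in electronic energy, the order in free energy is the same in 245, the reverse in none and too close to call in 52; this pair is one of those counted.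

As for a further pair of this class, the gap in free energy is usually found within 0.8 kcal/mol of the gap in electronic energy; a single barrier is another matter: its median move, 14.8 kcal/mol, is at least twice the gap's, 0.4 kcal/mol; these numbers leave aside how near the harmonic treatment comes to the truth.

Worked on this pair: a move of 1.4 kcal/mol, beyond the allowance of 0.8 kcal/mol; and an order that cannot be called in electronic energy is called in free energy: the lower barrier is the 3-pyridyl member's.

How often such an estimate holds was counted on some computed cases of the class; for further cases it may hold less often.

A basis as small as def2-SVP describes oxidised sulfur poorly. Outside that comparison, on the same geometries, the more reliable ωB97M-V/def2-TZVP gives electronic barriers of 23.9 kcal/mol for the trifluoromethyl member and 23.0 kcal/mol for the 3-pyridyl member.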